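Notes for later, starting at the reactant end of the path, where no bond has started to change: `CC[CH:9]=[C:3]=O.Fc1cc(F)cc([CH:8]=[O:4])c1>>CC[C@@H:9]1[C:3](=O)[O:4][C@@H:8]1c1cc(F)cc(F)c1`. As drawn, from left to right, this step is a [2+2] cycloaddition of a ketene with a carbonyl compound to a beta-lactone.

On the left stand two separate molecules. The ketene `CC[CH:9]=[C:3]=O` is a chain of three atoms joined by two double bonds: C9, then C3, then an unlabelled oxygen. C9 is the carbon end of that chain, and it carries one hydrogen and an ethyl group. C3 is the central atom, and its only neighbours are C9 and the unlabelled oxygen. The aldehyde `Fc1cc(F)cc([CH:8]=[O:4])c1` has its carbonyl double bond between C8 and O4. C8 carries one hydrogen and a phenyl ring, and that ring bears a fluorine atom at each of its two meta positions. O4 has C8 as its only neighbour.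

Four atoms react: C9 and C3 from the ketene, C8 and O4 from the aldehyde. Two bonds form between the molecules, and as drawn none breaks. C9-C8 forms, a new carbon-carbon bond from the ethyl-bearing ketene carbon to the aldehyde carbon. C3-O4 forms, a new carbon-oxygen bond from the central ketene carbon to the aldehyde oxygen. In the same step C9-C3 drops to a single bond, and C8-O4 drops to a single bond. Each of the four reacting atoms ends with one new neighbour: C8 for C9, C9 for C8, O4 for C3, C3 for O4.

The right side is a single molecule, `CC[C@@H:9]1[C:3](=O)[O:4][C@@H:8]1c1cc(F)cc(F)c1`. It holds a four-membered ring, a lactone. Going round that ring: C9, C3, O4, C8, and back to C9. The two new bonds are opposite each other in the ring, with C9-C3 on one side and C8-O4 on the other. C3 keeps its unlabelled oxygen, now a carbonyl oxygen outside the ring. O4 is the ring oxygen, singly bonded to C3 and C8. C9 still carries its hydrogen and ethyl group, and C8 still carries its hydrogen and the difluorinated phenyl ring, so these two groups stand on neighbouring ring carbons. Both C9 and C8 are drawn as stereocentres. The ethyl group and the phenyl ring with its fluorines are drawn unchanged at both ends.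

How far a bond has come means the share that it has made of its change in Wiberg bond order between the path's two ends; energies are electronic, at B3LYP-D3(BJ)/def2-SVP, in the gas phase, counted from the complex of the two partners. This step's barrier is 24.7 kcal/mol and its reaction energy -25.0 kcal/mol. The saddle point has C9-C8 at 2.40 Å (bond order 0.26) and C3-O4 at 1.74 Å (bond order 0.47). There the two forming bonds have come 36% of their way on the mean; in its class, 342 steps computed alike, the median is 34% and eight of ten lie between 29% and 41%: this step lies inside that span. Cut in two at their median reaction energy, -30.7 kcal/mol, these steps part so: the more downhill half has its saddle points at a median of 32%, the other half at 36%: 4 points apart, the more downhill half the less far along, but step by step the tie is weak (a correlation of +0.33 between reaction energy and progress; under +0.50): in this class the two halves do not part clearly; this step is of the less downhill half. Beside two other classes computed alike, from the most downhill on, each with its median reaction energy and the median of how far the bonds have come at its saddle points: a 1,3-dipolar cycloaddition of a nitrile imine to an alkene, 273 steps: -56.0 kcal/mol, 23%; this step's class, 342 steps: -30.7 kcal/mol, 34%; an electrocyclic ring opening of a cyclobutene, 210 steps: -9.5 kcal/mol, 45%. On a next step of this step's class allow for 7 points to either side of the class's median: eight of ten or more of its steps lie within that.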